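`C[C:7](=[O:9])[C:6](c1ccco1)=[C:3]=[O:8].CO[C:4]#[CH:10]>>CO[c:4]1[o:9][c:7](C)[c:6](-c2ccco2)[c:3](=[O:8])[cH:10]1`

`C[C:7](=[O:9])[C:6](c1cccnc1)=[C:3]=[O:8].CO[C:4]#[CH:10]>>CO[c:4]1[o:9][c:7](C)[c:6](-c2cccnc2)[c:3](=[O:8])[cH:10]1`

One class holds both reactions shown: taken from left to right as drawn, either one is a [4+2] cycloaddition of an alpha-oxoketene with an alkyne to a 4H-pyran-4-one.

The single change between the two structures: the group on C6, a 2-furyl ring in the 2-furyl member and a 3-pyridyl ring in the 3-pyridyl member. Left-hand side of each member, two molecules. One is the alpha-oxoketene: C6 carries that ring, is bonded to the acetyl carbon C7, which has O9 as its carbonyl oxygen, and is double-bonded to C3, which is double-bonded to O8. The other is the alkyne: C4 has a methoxy group and a triple bond to C10, and C10 has a hydrogen. Right-hand side, one molecule: the pyranone, with C3 as its carbonyl carbon. It holds one new six-membered ring. That ring runs O9, C4, C10, C3, C6, C7 and back to O9.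

Same bookkeeping for both members. Two bonds form: O9-C4 and C3-C10. Nothing breaks outright. O9-C7 drops to a single bond, and so does C6-C3. C7-C6 rises to a double bond. C4-C10 is triple on the left and double on the right.

The changed group sits on C6 on both sides. That is an atom whose bonds change, C7-C6 and C6-C3, and it is next to C3, which takes the new bond C3-C10. On the right the group hangs on the new ring, between C3 and C7.

Both reaction energies are defined alike: the difference between the separate, relaxed molecules of the two sides, with the left-hand side subtracted; lower means more negative or less positive, and a lower member is named only where the two differ by more than 1.0 kcal/mol; neither the kind of energy nor the level changes: each number is an electronic reaction energy at B3LYP-D3(BJ)/def2-SVP; the structures of reactants and products were optimised once, in the gas phase, and both media use them.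

Taken in the gas phase, the reaction energy is -79.2 kcal/mol in the 2-furyl member's case and -76.9 kcal/mol in the 3-pyridyl member's, so that the 2-furyl member lies 2.3 kcal/mol lower.

For the reaction energy in a conductor-like polarizable continuum model of toluene the calculation returns -78.5 kcal/mol for the 2-furyl member and -77.0 kcal/mol for the 3-pyridyl member: a difference of 1.5 kcal/mol, and the 2-furyl member lies lower.

Subtracting the 2-furyl member's reaction energy from the 3-pyridyl member's gives the energy of a formal exchange: the 3-pyridyl member's reaction forwards, the 2-furyl member's backwards.

The step from the gas phase to the conductor-like model of toluene changes the reaction energy of the 2-furyl member by +0.7 kcal/mol and that of the 3-pyridyl member by -0.1 kcal/mol; that takes the difference from +2.3 kcal/mol to +1.5 kcal/mol: a change of 0.8 kcal/mol.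

Within the class (333 counted pairs from 229 reactions), one reaction energy shifts by 0.6 kcal/mol and a pair's difference by 0.2 kcal/mol (median sizes); in eight pairs out of ten the difference changes by 0.5 kcal/mol at most; a lower member is named in the gas phase in 217 pairs; in the conductor-like model of toluene that member stays lower in 207, gives way in none, and the call is too close in 10; that count includes this pair.

If the pair is a new one of this class, take the difference as it stands in the gas phase and use that value in the conductor-like model of toluene: eight pairs out of ten stay within 0.5 kcal/mol; of the 217 ranked pairs the ranking survives in 207; one reaction energy alone shifts by 0.6 kcal/mol in the median, at least double the 0.2 kcal/mol of a difference; whether the continuum model is right in itself, these counts do not say.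

The rule, applied to this pair, misses by 0.8 kcal/mol, outside the 0.5 kcal/mol allowed; the 2-furyl member stays the lower member, in the gas phase and in the conductor-like model of toluene.

How often such an estimate holds was counted on some computed cases of the class; for further cases it may hold less often.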